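A: Look at the groups on the reacting atoms in `O(C(=O)[C:5]([C@H]1CC2=C(C)C(=O)[C@@H]([C@H]2[C@H](CC1)C)[C@@H](O)c1ccncc1)=[CH2:6])C.C[CH:8]C>>[CH:8](C)([CH2:6][C:5]([C@@H]1CC[C@@H]([C@@H]2[C@H](C(C(C)=C2C1)=O)[C@@H](O)c1ccncc1)C)C(OC)=O)C`. C5 carries the ester group and a ring carbon, C6 carries two hydrogens, and C8 is a radical carbon between two methyl groups.

B: Which bonds change?

A: C6-C8 forms, and C6-C5 drops to a single bond. In the product C5 is the radical carbon, next to the ester group.

B: How would you name the step?

A: In kind, the step is an addition of a carbon radical at the methylene carbon of an alkene that bears a carbonyl group.

B: What would one expect from these structures?

A: The forecaster reasoned that the step would be strongly exothermic. It concluded that the transition state should be early and the forming bond long.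

B: And the barrier?

A: The forecaster argued that the electron-rich isopropyl radical should pair well with the ester-bearing alkene. It reasoned that this polar match would keep the intrinsic barrier down. It assumed that part of the binding between the partners would be lost at the transition state and that this loss would add to the barrier.

B: What does the saddle point look like?

A: The optimised structure shows C6-C8 at 2.32 Å at the saddle point. The guess of 2.31 Å for C6-C8 proved 0.01 Å too short.

B: And C6-C5?

A: The three structures give a C6-C5 separation of 1.33 Å in the path's first minimum, C6-C5 measuring 1.35 Å at the transition state and C6-C5 measuring 1.49 Å at the product end of the path.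

B: Now the energies. How high is the climb?

A: Numbers mean gas-phase electronic energy, counted from the two partners' complex. A neural network potential named OrbMol v2 gave energies and structures. The calculation arrives at a 2.7 kcal/mol barrier. The blind guess of 6.0 kcal/mol for the barrier turned out 3.3 kcal/mol too high. The start is one located arrangement of the partners, in one conformer, which need not be the lowest.

B: Where does the step finish?

A: The balance is a -27.8 kcal/mol reaction energy between the path's two minima. The potential mimics ωB97M-V with def2-TZVPD.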